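The bonds to be made and broken are read from the reaction as drawn: `C1CC[C:5](=[CH2:7])[C:1](=[CH2:4])C1.C[C:9](C)=[S:3]>>C[C:9]1(C)[CH2:4][C:1]2=[C:5](CCCC2)[CH2:7][S:3]1`. The step drawn here, read from left to right, is a hetero-Diels-Alder reaction of a diene with a thiocarbonyl compound. The diene `[CH2:4]=[C:1]1CCCC[C:5]1=[CH2:7]` is a six-membered carbocycle with two exocyclic methylene groups on adjacent ring atoms. These ring atoms are C1 and C5; C4 is the methylene carbon on C1, and C7 is the methylene carbon on C5. The thiocarbonyl compound `C[C:9](C)=[S:3]` is thioacetone, in which C9 bears two methyl groups and is doubly bonded to S3. Two bonds form, C4-C9 and C7-S3. C4-C1 drops to a single bond, C5-C7 drops to a single bond and C9-S3 drops to a single bond, while C1-C5 rises to a double bond. The product `C[C:9]1(C)[CH2:4][C:1]2=[C:5](CCCC2)[CH2:7][S:3]1` is a fused bicyclic compound of two six-membered rings, one made of carbon alone and one holding sulfur. The sulfur ring runs through S3, C9, C4, C1, C5 and C7, and C1-C5 is the bond shared by the two rings. At the diene's ends, C4 and C7 each carry two hydrogens. C1 and C5 carry none. In the product, C9 is bonded to two methyl groups, C4 and S3, and S3 links C7 and C9. Electronic energies in the gas phase are used throughout; by reaction energy is meant the difference between the separate, relaxed molecules of the two sides; both levels are run on one set of geometries, from B3LYP-D3(BJ)/def2-SVP. The reaction energy of this step is -29.7 kcal/mol at B3LYP/def2-SVP, -39.6 kcal/mol at B3LYP-D3(BJ)/def2-SVP: a shift of -9.9 kcal/mol. For this class (160 counted steps), shifts run from -14.2 kcal/mol to -7.9 kcal/mol in eight cases of ten, with a median of -11.5 kcal/mol; this step, one of those counted, lies inside that span. As to a further step of the class, the class's rule gives that step's reaction energy at B3LYP-D3(BJ)/def2-SVP as the one at B3LYP/def2-SVP less 11.5 kcal/mol, give or take 3.6 kcal/mol, as far as that span reaches from the median; the margin is on the shift between the two levels alone, not on how accurate either level is. Applied to this step, the rule turns -29.7 kcal/mol into -41.2 kcal/mol (less 11.5 kcal/mol), where B3LYP-D3(BJ)/def2-SVP gives -39.6 kcal/mol; the two values lie 1.6 kcal/mol apart, inside the margin; without the median shift the two values lie 9.9 kcal/mol apart.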